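The ring of atoms in which the bonds change can be read from the labelled reaction `COC(=O)[C:6](C#N)=[N+:7]=[N-:8].CCO[C:2]#[CH:5]>>CCO[C:2]1=[CH:5][C@@:6](C#N)(C(=O)OC)[N:7]=[N:8]1`: at the saddle point it holds five atoms, with C6, N7 and N8 coming from the diazo compound and C2 and C5 from the alkyne.

As drawn, from left to right, this step is a 1,3-dipolar cycloaddition of a diazo compound to an alkyne.

The diazo compound is `COC(=O)[C:6](C#N)=[N+:7]=[N-:8]`. Its carbon C6 carries a cyano group and a methyl ester group, each joined to C6 through its own carbon atom. N7, the middle atom of the diazo unit, bears a formal positive charge, and the terminal atom N8 bears a formal negative charge. The partner is `CCO[C:2]#[CH:5]`, an alkyne with a terminal carbon C5, which carries one hydrogen, and an inner carbon C2, which carries the oxygen of an ethoxy group. The two ends of the alkyne thus differ as drawn, and the product records which end meets which atom of the diazo unit.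

The product is `CCO[C:2]1=[CH:5][C@@:6](C#N)(C(=O)OC)[N:7]=[N:8]1`. Two bonds form in this step. C6-C5 forms between the diazo carbon and the hydrogen-bearing alkyne carbon, and N8-C2 forms between the terminal nitrogen and the ethoxy-bearing alkyne carbon. The ethoxy group therefore stands on a carbon bound to N8, and the hydrogen stands on a carbon bound to C6.

Two further bonds are drawn with a changed order. C6-N7 drops to a single bond. C5-C2, a triple bond in the alkyne, is a double bond in the product. N7-N8 is drawn as a double bond on both sides. The drawn product has no formal charge on N7 or N8.

C6 now has four neighbours: the carbon of the cyano group, the carbon of the ester group, N7 and C5. Its configuration is drawn as defined. The chain of C2, C5, C6, N7 and N8 closes on itself through N8-C2. All atoms of the two starting molecules stand in the product, and none leaves. What the structures leave open is how far the two new bonds have come at the saddle point, and where this step stands among its like.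

A bond's progress is the share made of its change in Wiberg bond order from end to end of the path; the energies, electronic, in the gas phase, at B3LYP-D3(BJ)/def2-SVP, count from the complex of the two partners. The step has a barrier of 23.9 kcal/mol and a reaction energy of -42.0 kcal/mol. The saddle point in numbers: C6-C5 2.24 Å (bond order 0.28) and N8-C2 2.28 Å (bond order 0.27). There the two forming bonds have come 27% of their way on the mean; in its class, 233 steps computed alike, the median is 27% and eight of ten lie between 23% and 30%: this step lies inside that span. Cut in two at their median reaction energy, -44.0 kcal/mol, these steps part so: the more downhill half has its saddle points at a median of 25%, the other half at 28%: in this class the bonds have come less far at the saddle points of the more downhill steps; this step is of the less downhill half. Taken class by class, 87 classes computed alike: the classes' saddle points lie at a median of 27% in the third with the most downhill median reaction energies (-107.9 kcal/mol to -31.5 kcal/mol), 39% in the middle third, 51% in the third at the uphill end (-9.5 kcal/mol to +39.7 kcal/mol); this step's class, at -44.0 kcal/mol, belongs to the first third; for related steps textbooks know this direction, the more downhill the earlier the saddle point, as the Hammond postulate. In this step's class the bonds have come within 4 points of the class's median in eight of ten or more of the steps: so much to allow for on a next step of the class; less far the more downhill that next step is.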